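Question: what happens, bond by bond and in energy, in the step `F[C:5]([CH:2]=[CH2:6])=[CH2:8].C[C:7](c1ncco1)=[S:4]>>C[C@:7]1(c2ncco2)[CH2:8][C:5](F)=[CH:2][CH2:6][S:4]1`?

The ring of atoms in which the bonds change has six members: C8, C5, C2, C6, S4 and C7. Partner A is `[CH2:6]=[CH:2][C:5](=[CH2:8])F`, which bears C2, C5, C6 and C8, and partner B is `C[C:7](=[S:4])c1ncco1`, which bears S4 and C7. As drawn, from left to right, this step is a hetero-Diels-Alder reaction of a diene with a thiocarbonyl compound. Two bonds form, C8-C7 and C6-S4, and they close the ring. C7-S4, C8-C5 and C2-C6 each drop to a single bond, while C5-C2 rises to a double bond. Fluorine sits on C5, inside the ring, and C7 carries a methyl group and an oxazole ring.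

Four questions are open. How long are the new bonds at the transition state? How far has each come? Which partner gives electrons? What does it cost to bend each partner into shape?

The optimised transition state, endo in shape, has C8-C7 at 2.29 Å and C6-S4 at 2.45 Å at the transition state, with a single imaginary frequency of 381i cm-1. At the other end of the path stand C8-C7 measuring 1.55 Å at the product end of the path and C6-S4 measuring 1.85 Å.

The bond orders are of Wiberg's kind, in the IAO basis and the charges are IAO charges, at B3LYP-D3(BJ)/def2-SVP. For the progress of each new bond, C8-C7 stands at 33% of its change in bond order at the transition state, and C6-S4 stands at 38% of its change in bond order. In the calculation, at the transition state, C6-S4 and C8-C7 are about equally far along, and along the path C6-S4 and C8-C7 change together. Over the whole step, the path runs in one stage, and the transition state is early.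

Now the flow of electrons. Partner A has given up 0.15 e of charge at the transition state, and partner B has taken up 0.15 e of charge at the transition state. On the orbital side, the gap from the HOMO of partner B to the LUMO of partner A at B3LYP-D3(BJ)/def2-SVP, 4.8 eV, is larger than the gap from the HOMO of partner A to the LUMO of partner B at B3LYP-D3(BJ)/def2-SVP, 3.9 eV.

Next comes the energy. The setting, unless another is named: electronic energy, ωB97M-V/def2-TZVP//B3LYP-D3(BJ)/def2-SVP, the gas phase, with a barrier measured from the separated molecules. How high is the barrier? The calculation gives a barrier of 11.5 kcal/mol above the separated molecules, in electronic energy at ωB97M-V/def2-TZVP//B3LYP-D3(BJ)/def2-SVP in the gas phase.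

What does the bending cost? Here the electronic distortion energy of partner A at B3LYP-D3(BJ)/def2-SVP in the gas phase, 16.4 kcal/mol, is larger than that of partner B, 7.9 kcal/mol. Set against this stands an electronic interaction energy of -18.5 kcal/mol between the two distorted partners at the transition state at B3LYP-D3(BJ)/def2-SVP in the gas phase. On these terms, the 16.4 kcal/mol of electronic energy to distort partner A, the 7.9 kcal/mol of electronic energy to distort partner B and the electronic interaction energy of -18.5 kcal/mol between them add up to the barrier of 5.8 kcal/mol in electronic energy above the separated molecules at B3LYP-D3(BJ)/def2-SVP in the gas phase.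

Where does the step end? The six-membered ring product `C[C@]1(c2ncco2)CC(F)=CCS1` lies at the end of the path, with a reaction energy that comes to -40.6 kcal/mol between the separate, relaxed molecules of the two sides, in electronic energy at ωB97M-V/def2-TZVP//B3LYP-D3(BJ)/def2-SVP in the gas phase.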